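`CCC[C:5]([CH:2]=[CH2:3])=[CH2:4].N#C/[CH:8]=[CH:6]/Cl`

Start with the ring of six reacting atoms at the saddle point: C3, C2, C5, C4, C8 and C6. You can trace it yourself from the two reactants. The diene `CCC[C:5]([CH:2]=[CH2:3])=[CH2:4]` carries a propyl chain on C5 and has two methylene ends, C3 and C4. Its partner `N#C/[CH:8]=[CH:6]/Cl` holds a chlorine on C6 and a cyano group on C8.

What has to happen for the product `CCC[C:5]1=[CH:2][CH2:3][C@H:6](Cl)[C@@H:8](C#N)[CH2:4]1` to appear? C3-C6 forms and C4-C8 forms. Inside the diene, C3-C2 drops to a single bond and C5-C4 drops to a single bond, while C2-C5 rises to a double bond. In the other partner, C6-C8 drops to a single bond. The product is a cyclohexene with chlorine and the cyano group on neighbouring carbons. The saddle point that was located is the endo one.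

Now you need an energy, and an energy always comes with a convention. Here, energies are given in electronic energy at B3LYP-D3(BJ)/def2-SVP in the gas phase, unless something else is named, and a barrier is counted from the separated molecules. That is also the level at which the saddle point and the minima on both sides were optimised; every other level is a single point on those structures.

How high is the step at the geometry's own level? The answer is a barrier in electronic energy above the separated molecules at B3LYP-D3(BJ)/def2-SVP in the gas phase that comes to 12.8 kcal/mol. And what lies on the far side? The calculation finds a -49.1 kcal/mol reaction energy in electronic energy between the separate, relaxed molecules of the two sides at B3LYP-D3(BJ)/def2-SVP in the gas phase.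

The open question for you is this: how does the number differ when the level named beside it is another one? Take the levels by their names, one at a time.

Begin with the closest relative in name, which yields a barrier in electronic energy above the separated molecules at B3LYP/def2-SVP//B3LYP-D3(BJ)/def2-SVP in the gas phase that comes to 22.3 kcal/mol. Against the geometry's own level, in electronic energy in the gas phase, the change from B3LYP-D3(BJ)/def2-SVP to B3LYP/def2-SVP//B3LYP-D3(BJ)/def2-SVP raises the barrier, counted from the separated molecules, by 9.5 kcal/mol. The reaction energy there is a -40.9 kcal/mol reaction energy in electronic energy between the separate, relaxed molecules of the two sides at B3LYP/def2-SVP//B3LYP-D3(BJ)/def2-SVP in the gas phase.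

Next in line are the two levels of another family. With the first basis set you get a barrier in electronic energy above the separated molecules at PBE0-D3(BJ)/def2-SVP//B3LYP-D3(BJ)/def2-SVP in the gas phase that comes to 11.0 kcal/mol, and in electronic energy in the gas phase, the change from B3LYP-D3(BJ)/def2-SVP to PBE0-D3(BJ)/def2-SVP//B3LYP-D3(BJ)/def2-SVP lowers the barrier, counted from the separated molecules, by 1.8 kcal/mol. With the second basis set the result is a barrier in electronic energy above the separated molecules at PBE0-D3(BJ)/def2-TZVP//B3LYP-D3(BJ)/def2-SVP in the gas phase that comes to 13.5 kcal/mol, and in electronic energy in the gas phase, the change from B3LYP-D3(BJ)/def2-SVP to PBE0-D3(BJ)/def2-TZVP//B3LYP-D3(BJ)/def2-SVP moves the barrier, counted from the separated molecules, by 0.7 kcal/mol, which counts as about the same.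

What remains? A third family, again in two basis sets. One of them has a barrier in electronic energy above the separated molecules at M06-2X/6-31G(d)//B3LYP-D3(BJ)/def2-SVP in the gas phase that comes to 15.3 kcal/mol. Set beside the starting value, in electronic energy in the gas phase, the change from B3LYP-D3(BJ)/def2-SVP to M06-2X/6-31G(d)//B3LYP-D3(BJ)/def2-SVP raises the barrier, counted from the separated molecules, by 2.5 kcal/mol. The other comes with a barrier in electronic energy above the separated molecules at M06-2X/def2-TZVP//B3LYP-D3(BJ)/def2-SVP in the gas phase that comes to 18.5 kcal/mol. For this closing pair of names, in electronic energy in the gas phase, the change from B3LYP-D3(BJ)/def2-SVP to M06-2X/def2-TZVP//B3LYP-D3(BJ)/def2-SVP raises the barrier, counted from the separated molecules, by 5.7 kcal/mol.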